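Start with the bonds between the labelled atoms, and read them straight off the drawing: `COC(=O)[c:1]1c(=O)o[cH:3][cH:6][cH:8]1.C[C:7](CO)=[CH2:9]>>COC(=O)[C@@:1]12C(=O)O[C@@H:3]([CH:6]=[CH:8]1)[C@:7](C)(CO)[CH2:9]2`. The step drawn here, read from left to right, is a Diels-Alder reaction of a 2-pyrone with an alkene.

What has to be made? Two new carbon-carbon bonds, C1-C9 and C3-C7. What has to be broken? No bond is lost outright: every atom of both molecules stands in the product, and the remaining changes are changes of bond order.

Now take each molecule in turn. The pyrone `COC(=O)[c:1]1[cH:8][cH:6][cH:3]oc1=O` is a six-membered ring of five carbons and one oxygen, with a lactone carbonyl carbon beside the ring oxygen. Go round from that carbonyl carbon one way and you reach C1, which carries the methyl ester group. Go the other way, past the ring oxygen, and you reach C3, which carries a hydrogen. Between C3 and C1 lie C6 and C8, each with one hydrogen. As drawn, C1 is double-bonded to C8, and C3 is double-bonded to C6.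

What about the alkene `[CH2:9]=[C:7](C)CO`? Its double bond joins C7 and C9. C9 is the methylene end, with two hydrogens; C7 carries a methyl group and a hydroxymethyl group.

Which end bonds to which carbon? The methylene end C9 bonds to C1, the carbon with the ester group, and C7 bonds to C3, the carbon beside the ring oxygen. C1-C8, C6-C3 and C9-C7 each drop to a single bond, and C8-C6 rises to a double bond.

In the product `COC(=O)[C@:1]12[CH:8]=[CH:6][C@H:3](OC1=O)[C@:7](C)(CO)[CH2:9]2`, C1 and C3 are bridgeheads joined by three bridges: the lactone unit, C8 and C6 with their double bond, and the new link through C9 and C7. C1 now bears four carbons, C3 keeps its hydrogen and its oxygen, and C7 bears four carbons.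

B3LYP-D3(BJ)/def2-SVP, gas phase, for energies, geometries and harmonic frequencies alike; in this class two molecules meet at the saddle point, and both barriers count from the separated molecules. Zero-point energy is what a molecule's vibrations keep at absolute zero; a barrier takes in its change from starting point to saddle point. The barrier goes from 13.2 kcal/mol in electronic energy to 14.9 kcal/mol with zero-point energy: by +1.7 kcal/mol. 34 reactions of the class are counted: their median correction is +1.5 kcal/mol, and four of five run from +1.3 kcal/mol to +1.7 kcal/mol. Among these reactions a correction of +1.5 kcal/mol brought the electronic barrier to the one with zero-point energy, within a margin of 0.2 kcal/mol, in at least four cases in five. 13.2 kcal/mol plus 1.5 kcal/mol makes 14.7 kcal/mol; computed: 14.9 kcal/mol; the gap, 0.2 kcal/mol, lies inside the margin.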